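A: Take `[c:1]1(Nc2c(C(=O)N)cccc2)ccc(-c2nnn(c2)Cc2ccccc2)[cH:7][cH:8]1.[CH3:6]>>n1c(cn(Cc2ccccc2)n1)C1[CH:7][C@H:8]([CH3:6])[C:1](Nc2c(C(N)=O)cccc2)=CC=1`. The forecaster thought that a methyl radical would add to C8 and give a cyclohexadienyl radical.

B: How would you class the step?

A: What happens here is an attack of a small carbon radical at a carbon of a six-membered aromatic ring.

B: What might help the radical on the ring?

A: The forecaster reasoned that spin would spread onto C7 and C1. It argued that the nitrogen lone pair on C1 should stabilize the developing radical.

B: Is that lone pair wholly available?

A: The forecaster judged that sharing with the aryl group on nitrogen should reduce this donation somewhat.

B: And the triazole?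

A: The forecaster expected little direct conjugative help from it because its ring carbon would lie at a node of the spin distribution.

B: How high did that make the barrier?

A: The forecaster assumed that methyl addition to plain benzene would serve as the yardstick. It argued that dispersion attraction in this large substrate and the amino group should bring the barrier slightly below that yardstick.

B: And the look of the forming bond?

A: The forecaster pictured an early, reactant-like transition state because a methyl radical should be unselective and nearly neutral. It reasoned that the new bond should remain long, well beyond a normal single bond. It also thought that an easier addition would make that bond a little longer.

B: Now the calculation. What is the setting?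

A: Gas-phase electronic energy is meant, measured from the separated molecules. Behind the structures and energies stands OrbMol v2, a neural network potential.

B: How high is the climb?

A: For this addition the calculation finds a barrier of 6.7 kcal/mol. The blind forecast of 7.5 kcal/mol for the barrier ended up 0.8 kcal/mol too high. The path was followed from a single starting conformer.

B: And the energy between the two sides?

A: Next comes a reaction energy of -18.9 kcal/mol between the isolated, relaxed molecules of the two sides.

B: What do the ring bonds at C8 look like?

A: One ring bond shows C8-C7 measuring 1.38 Å at the reactant end, a C8-C7 distance of 1.41 Å at the saddle point and a C8-C7 distance of 1.50 Å at the path's product end. The other shows a C1-C8 length of 1.39 Å at the start of the path, a C1-C8 distance of 1.42 Å in the transition state and a C1-C8 distance of 1.50 Å at the product end of the path.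

B: And the new bond to the methyl carbon?

A: The product has a C8-C6 separation of 1.55 Å in the path's last minimum, and the optimised saddle point shows C8-C6 of length 2.21 Å in the transition structure. The guess of 2.27 Å for C8-C6 came out 0.06 Å too long. The potential stands in for ωB97M-V in def2-TZVPD. To agree with DFT on steps of this kind, the energy of the separated reactants was raised by four tenths of a kcal/mol.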